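The bonds to track in `COC(=O)C[C:6]#[C:5][CH2:8][O:3][S:4]c1ccccc1>>COC(=O)C[C:6](=[C:5]=[CH2:8])[S@:4](c1ccccc1)=[O:3]`: C6-S4 has to form and C8-O3 has to break. As drawn, from left to right, this step is a [2,3]-sigmatropic rearrangement of a propargylic sulfenate to an allenyl sulfoxide.

Reading the reactant along its chain, a methyl ester stands at one end, and its carbonyl carbon is joined to a methylene carbon that carries C6. C6 bears no hydrogen and is triply bonded to C5. C5 carries the methylene carbon C8, which bears two hydrogens and is singly bonded to O3. O3 is singly bonded to S4, and S4 bears a phenyl ring. Note the connection of the reacting atoms: C6, C5, C8, O3, S4, with no bond between the two ends in the reactant. At the saddle point these reacting atoms form a ring of five atoms.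

C5-C8 rises to a double bond. O3-S4 rises to a double bond. C6-C5 is drawn triple in the reactant and double in the product. What is new in the product is an allene running across C6, C5 and C8, with C8 as its terminal methylene carbon and with S4 attached at C6. S4 now bears C6, the phenyl ring and O3 as a sulfoxide oxygen, and it is drawn as a stereocentre of one defined configuration.

Counted from the reactant at its lowest located minimum: electronic energies, gas phase, geometries from B3LYP-D3(BJ)/def2-SVP throughout. This step's barrier is 25.0 kcal/mol at M06-2X/def2-TZVP and 23.0 kcal/mol at ωB97M-V/def2-TZVP: it moves by -2.0 kcal/mol. In its class the 138 steps computed alike have a median move of -1.9 kcal/mol; eight of ten of those steps lie between -2.5 kcal/mol and -1.2 kcal/mol: this step lies inside that span. The class's median added to the barrier at M06-2X/def2-TZVP estimates the barrier at ωB97M-V/def2-TZVP for a next step computed alike, 0.7 kcal/mol being the allowance: it held in eight of ten or more of these steps. By themselves this step's two barriers differ by 2.0 kcal/mol; after the median is added the sum, 23.1 kcal/mol, stands 0.1 kcal/mol away, within the allowance. The 138 steps counted include this step.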